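`N[C:4](O)([OH:8])[C:9](O)=[CH2:3]`

Let us start with the bonds. C4-C3 forms and C9-O8 forms, while C4-O8 breaks. We write the whole step as `N[C:4](O)([OH:8])[C:9](O)=[CH2:3]>>N[C@@:4]1(O)[CH2:3][C:9]1(O)[OH:8]` and read it slowly.

In the reactant `N[C:4](O)([OH:8])[C:9](O)=[CH2:3]`, C4 carries an amino group and two hydroxyl groups, one of them O8, and it is joined to C9. C9 bears a hydroxyl group of its own and is doubly bonded to the methylene carbon C3. In the product `N[C@@:4]1(O)[CH2:3][C:9]1(O)[OH:8]`, the hydroxyl group on O8 has moved over from C4 to its neighbour C9, and C3 is now tied to C4 as well as to C9. C9-C3 drops to a single bond. C3, C4 and C9 are then joined pairwise, so the product holds a ring of three carbons, with two hydroxyl groups on C9 and the amino group and one hydroxyl group left on C4.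

At the saddle point the reacting atoms C4, O8, C9 and C3 form a ring of four atoms. The saddle point and the minima on both sides of it were optimised at B3LYP-D3(BJ)/def2-SVP in the gas phase; every other level we look at is a single point on those same geometries.

What do we want to know? How high is the barrier for shifting a hydroxyl group and closing the ring in the same step? And how much does that number depend on the level we name beside it? Before any energy goes on the board we fix our convention: barriers are counted from the minimum at the reactant end of the path; unless something else is named they are given in electronic energy, in the gas phase, at B3LYP-D3(BJ)/def2-SVP.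

We take the shifts level by level, beginning with the same name minus its dispersion term. In electronic energy in the gas phase, the change from B3LYP-D3(BJ)/def2-SVP to B3LYP/def2-SVP//B3LYP-D3(BJ)/def2-SVP moves the barrier, counted from the minimum at the reactant end of the path, by 0.1 kcal/mol, which counts as about the same. Next we go to another name and another basis set. In electronic energy in the gas phase, the change from B3LYP-D3(BJ)/def2-SVP to M06-2X/def2-TZVP//B3LYP-D3(BJ)/def2-SVP raises the barrier, counted from the minimum at the reactant end of the path, by 4.6 kcal/mol. Then comes the third of the other levels. In electronic energy in the gas phase, the change from B3LYP-D3(BJ)/def2-SVP to ωB97M-V/def2-TZVP//B3LYP-D3(BJ)/def2-SVP raises the barrier, counted from the minimum at the reactant end of the path, by 1.5 kcal/mol.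

Now the barriers themselves, in the same order of levels, written side by side on the board. For this hydroxyl shift with ring closure, with the saddle point and the minima on both sides kept as optimised at B3LYP-D3(BJ)/def2-SVP, the barrier in electronic energy above the minimum at the reactant end of the path in the gas phase comes to 52.2 kcal/mol at B3LYP-D3(BJ)/def2-SVP, 52.3 kcal/mol at B3LYP/def2-SVP, 56.7 kcal/mol at M06-2X/def2-TZVP and 53.6 kcal/mol at ωB97M-V/def2-TZVP.

That leaves the question of where the product minimum lies relative to the reactant minimum. At the geometry's own level we find an 18.0 kcal/mol reaction energy in electronic energy between the minima at the two ends of the path at B3LYP-D3(BJ)/def2-SVP in the gas phase. The next line on the board is a 17.6 kcal/mol reaction energy in electronic energy between the minima at the two ends of the path at B3LYP/def2-SVP//B3LYP-D3(BJ)/def2-SVP in the gas phase. Below it we write a 16.3 kcal/mol reaction energy in electronic energy between the minima at the two ends of the path at M06-2X/def2-TZVP//B3LYP-D3(BJ)/def2-SVP in the gas phase. The column closes with a 17.2 kcal/mol reaction energy in electronic energy between the minima at the two ends of the path at ωB97M-V/def2-TZVP//B3LYP-D3(BJ)/def2-SVP in the gas phase.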